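Notes to self on the aziridine carboxamide ring opening, forecast against calculation.

On seeing the structures, the forecaster thought of a ring opening joined to a hydrogen shift. The reactant `NC(=O)[C@H:4]1[CH2:2][NH:7]1` is a three-membered ring of C4, N7 and C2, with the amide group and H4 both on C4. The product `[CH3:2][NH+:7]=[C:4]=C(N)[O-]` is open: C2 has become a methyl group on N7, N7 carries a formal positive charge, and the former carbonyl oxygen carries the negative one. The full labelled reaction is `NC(=O)[C@@H:4]1[NH:7][CH2:2]1>>NC([O-])=[C:4]=[NH+:7][CH3:2]`. Reading off the drawing, C4-C2 breaks, C4-H4 breaks and C2-H4 forms, the amide C=O drops to a single bond, and C4 ends up with a double bond on each side. The three reacting atoms C4, H4 and C2 make a ring of three at the transition state.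

Now the reasoning behind the guesses. The forecaster reasoned that separated charges would be poorly stabilised without a surrounding medium, so the product should lie above the reactant. From that it expected a transition state that looks like the product, that is, a late one. The forecaster thought the amide group would help by taking up negative charge developing on C4, and that the lone pair on N7 would push into the emerging double bond to C4. Opening the small ring was expected to help as well. Against that, the forecaster judged that moving a hydrogen across a bond that is itself breaking, while cumulated double bonds are built, would be geometrically demanding and electronically costly. It therefore expected a high barrier. For the geometry, the forecaster pictured C4-C2 as stretched a good way at the saddle point. H4 was expected to sit between the two carbons, with C2-H4 still longer than a normal bond of that kind.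

Next, what the calculation finds, geometry to begin with. The calculation starts from a C4-C2 distance of 1.49 Å at the reactant end of the path and a C4-H4 distance of 1.09 Å. At the saddle point it gives 1.19 Å for C2-H4 and 1.54 Å for C4-H4 and 1.83 Å for C4-C2 at the transition state. For reference, the methyl group at the end has a C2-H4 distance of 1.10 Å at the product end of the path. The hydrogen's two contacts can be set side by side: C2-H4 at the transition state, 1.19 Å, is shorter than C4-H4, 1.54 Å.

A note on definitions before going on: by bond order is meant the Wiberg bond order in the IAO basis, by charge the IAO charge, at B3LYP-D3(BJ)/def2-SVP. By the calculation, C2-H4 has covered 68% of the way to its product bond order at the transition state, and C4-C2 has covered 61% of the way to its product bond order. For the bond that lets H4 go, C4-H4 has covered 76% of the way to its product bond order. As an overall figure, on average the three forming and breaking bonds stand at 68% of their change in bond order. The calculation also gives a synchronicity of 0.94 at the transition state, and along the path the bonds change in one stage. The bond to nitrogen shows a bond order of 1.10 for C4-N7 at the transition state. The charges at the three reacting atoms are worth keeping: the calculation puts a charge of -0.13 e on C4, a charge of -0.21 e on C2 and a charge of 0.19 e on H4.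

What moves at the saddle point? The calculation finds a single imaginary frequency of 643i cm-1. In that mode, of the stretching of the three forming and breaking bonds in the imaginary mode, C4-H4 makes up 79%.

Then the energies, with the convention stated once: what follows is electronic energy at ωB97M-V/def2-TZVP on geometries from B3LYP-D3(BJ)/def2-SVP in the gas phase wherever nothing else is named, with each barrier counted from the minimum at the reactant end of the path. The calculation gives a barrier of 70.9 kcal/mol in electronic energy above the minimum at the reactant end of the path at ωB97M-V/def2-TZVP//B3LYP-D3(BJ)/def2-SVP in the gas phase. For the whole step it gives a reaction energy of 24.4 kcal/mol in electronic energy between the minima at the two ends of the path at ωB97M-V/def2-TZVP//B3LYP-D3(BJ)/def2-SVP in the gas phase.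

Finally the guesses, one at a time. On the place of the saddle point along the path: the blind forecast that the transition state would be late holds: the saddle point is late. On the height of the climb: the blind forecast of 55.0 kcal/mol for the barrier in electronic energy above the minimum at the reactant end of the path at ωB97M-V/def2-TZVP//B3LYP-D3(BJ)/def2-SVP in the gas phase came out 15.9 kcal/mol too low. On the new bond to hydrogen: the blind forecast of 1.35 Å for C2-H4 at the transition state came out 0.16 Å too long. On the ring bond: the forecast of 2.05 Å for C4-C2 came out 0.22 Å too long.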